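The question is which bonds change in `O=[C:3]=[CH:9]F.CO[C:6](OC)=[CH2:5]>>CO[C:6]1(OC)[C:3](=O)[C@@H:9](F)[CH2:5]1`, what the barrier of this step is in two kinds of calculation, and where it stands among the steps of its class. C3 bears an oxygen through a double bond and is doubly bonded to C9 as well, and C9 bears one fluorine and one hydrogen. In the alkene, C6 bears two methoxy groups and is doubly bonded to C5, a methylene end. As drawn, from left to right, this step is a [2+2] cycloaddition of a ketene with an alkene to a cyclobutanone. Two bonds form: C9-C5 joins the fluorine-bearing carbon of the ketene to the methylene end of the alkene, and C3-C6 joins the carbonyl carbon of the ketene to the carbon with the two methoxy groups. C9-C3 drops to a single bond, and C6-C5 drops to a single bond. New in the product is a four-membered carbon ring, with C3 as its ketone carbon, C6 bearing both methoxy groups, C9 bearing fluorine and hydrogen, and C5 as a ring methylene between C9 and C6. C9 is now a stereocentre, drawn with one configuration. Counted from the separated molecules: electronic energies, gas phase, geometries from B3LYP-D3(BJ)/def2-SVP throughout. -0.1 kcal/mol: by so much this step's barrier moves from M06-2X/def2-TZVP, 18.6 kcal/mol, to ωB97M-V/def2-TZVP, 18.5 kcal/mol. Among the 76 steps of its class computed alike the median move is 0.0 kcal/mol; between -0.5 kcal/mol and +0.5 kcal/mol lie eight of ten: this step lies inside that span. In the median the class hardly moves, by 0.0 kcal/mol: what matters is the allowance; for a next step of this class computed alike, add the class's median to its barrier at M06-2X/def2-TZVP and allow 0.5 kcal/mol either way for the barrier at ωB97M-V/def2-TZVP: in the class itself that held for eight of ten or more of the steps. If nothing is added, this step's barrier at M06-2X/def2-TZVP is 0.1 kcal/mol off the one at ωB97M-V/def2-TZVP; once the median is added the distance is 0.1 kcal/mol (the sum: 18.6 kcal/mol): within the allowance. The 76 steps counted include this step.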